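On seeing `CC[B:7](CC)[C@@H:8]1[CH:2]=[CH:3][CH:6]=[C:5]1Br>>CC[B:7](CC)[C:5]1(Br)[CH:8]=[CH:2][CH:3]=[CH:6]1`, the forecaster thought of the empty p orbital on boron. The step drawn here, read from left to right, is a [1,5]-sigmatropic shift of a boryl group around a cyclopentadiene ring. Let us read the drawing slowly before we go on. On the left, the diethylboryl group is bonded to C8, the one saturated carbon of the five-membered ring, and C5 next to it carries the bromine. The ring has double bonds between C2 and C3 and between C5 and C6. On the right, B7 and the bromine share C5, and the double bonds lie between C8 and C2 and between C3 and C6. So B7-C5 forms and B7-C8 breaks. C8-C2 rises to a double bond and C6-C3 rises to a double bond, while C5-C6 drops to a single bond and C3-C2 drops to a single bond. The ethyl groups and the bromine keep their bonds.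

Now we go back to that orbital on boron. The forecaster reasoned that the orbital would overlap with the pentadienyl pi system while the bond to C8 loosened. The forecaster pictured a bridged transition state with boron partly bonded to both carbons. It thought the migrating group would be stabilised all the way across. The forecaster argued that the five-membered ring would hold C8 and C5 close together, and it judged that this would help the boron on its way. It inferred a barrier from the orbital and the ring. Both partial bonds should be stretched beyond a normal single bond between boron and carbon. The forecaster reasoned that C5 would be the harder carbon to reach, since it bears the bromine. It expected the forming bond to C5 to be somewhat longer than the breaking bond to C8. The forecaster reasoned that boron and bromine together on C5 would raise the product slightly. That might pull the saddle point marginally toward the product, but the forecaster concluded that the symmetric bridge would keep it central.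

Now we open the calculation, starting at the breaking bond. The optimised reactant has B7-C8 at 1.62 Å at the reactant end of the path. Next in the calculation comes B7-C8 at 1.81 Å at the transition state. The forecast of 1.95 Å for B7-C8 proved 0.14 Å too long, which counts as a hit. We cross to the other carbon, where the optimised product has B7-C5 at 1.61 Å at the product end of the path. Back on the path, the computed structure has B7-C5 at 1.81 Å at the transition state. The forecast of 2.10 Å for B7-C5 proved 0.29 Å too long. Side by side on the board, B7-C5 at the transition state, 1.81 Å, and B7-C8, 1.81 Å, are about the same.

Next we leave the lengths. The bond orders are of Wiberg's kind, in the IAO basis and the charges are IAO charges, at B3LYP-D3(BJ)/def2-SVP. For the boron, the calculation has a B7-C5 bond order of 0.54 at the transition state beside a B7-C8 bond order of 0.51. Around the ring we find a C8-C2 bond order of 1.30 and a C6-C3 bond order of 1.48. Beside them stand a C5-C6 bond order of 1.25 and a C3-C2 bond order of 1.40. The boron atom carries a charge of 0.35 e on B7 at the reactant end of the path and then a charge of 0.28 e on B7 at the transition state. On the ring we have a charge of -0.24 e on C8 at the reactant end of the path and then a charge of -0.19 e on C8 at the transition state. The bromine-bearing carbon has a charge of -0.06 e on C5 at the reactant end of the path and then a charge of -0.11 e on C5 at the transition state. We write the progress of the two boron bonds beneath all this. B7-C5 has covered 56% of the way to its product bond order, and B7-C8 has covered 47% of the way to its product bond order. The two forming and breaking bonds have made 51% of their change in bond order on average, with a synchronicity of 0.91 at the transition state. Turning to where the crossing lies, the blind forecast that the transition state would be central holds: the saddle point is central. Along the path as a whole, the path has a single stage.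

What remains on the board is the energy. What follows is free energy (low modes after Grimme, 1 atm) at ωB97M-V/def2-TZVP on geometries from B3LYP-D3(BJ)/def2-SVP in the gas phase, with each barrier counted from the minimum at the reactant end of the path, wherever nothing else is named. The balance of the step is a 1.8 kcal/mol reaction energy in free energy (low modes after Grimme, 1 atm) between the minima at the two ends of the path at ωB97M-V/def2-TZVP//B3LYP-D3(BJ)/def2-SVP in the gas phase. For the climb itself, the calculation has a barrier that comes to 7.9 kcal/mol in free energy (low modes after Grimme, 1 atm) above the minimum at the reactant end of the path at ωB97M-V/def2-TZVP//B3LYP-D3(BJ)/def2-SVP in the gas phase. The blind forecast of 14.0 kcal/mol for the barrier in free energy (low modes after Grimme, 1 atm) above the minimum at the reactant end of the path at ωB97M-V/def2-TZVP//B3LYP-D3(BJ)/def2-SVP in the gas phase proved 6.1 kcal/mol too high.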